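I start from the drawing. The step as drawn is `C[C:2](/[CH:1]=[C:7](/c1ccccc1)[CH:4]=[CH2:3])=[C:8]=O>>C[C:2]1=[CH:1][C:7](c2ccccc2)=[CH:4][CH2:3][C:8]1=O`.

I read the left side atom by atom. C8 is the central ketene carbon, with a double bond to oxygen and a double bond to C2. C2 bears the methyl group and is bonded to C1. C1 carries one hydrogen and has a double bond to C7. C7 bears the phenyl group and is bonded to C4. C4 carries one hydrogen and has a double bond to C3. C3 is a methylene end with two hydrogens. The chain runs C8, C2, C1, C7, C4, C3.

Now the right side. The product holds a new ring of six carbons. C8 has a double bond to oxygen, a single bond to C2 and a single bond to C3. C2 keeps the methyl group and has a double bond to C1. C7 keeps the phenyl group and has a double bond to C4. C3 keeps its two hydrogens. No hydrogen moves.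

As drawn, from left to right, this step is a six-electron ring closure of a dienylketene to a cyclohexa-2,4-dienone.

I write down the bonds. C8-C3 forms. No bond breaks. C8-C2 drops to a single bond. C1-C7 drops to a single bond. C4-C3 drops to a single bond. C2-C1 rises to a double bond. C7-C4 rises to a double bond. I have the atoms straight now.

By bond order is meant the Wiberg bond order in the IAO basis. Now I need energies. Unless something else is named, an energy here is an electronic energy at B3LYP-D3(BJ)/def2-SVP in the gas phase, and a barrier is counted from the minimum at the reactant end of the path. The path runs in one stage.

Where does the transition state lie? The transition state lies at 38% of the stretch of the path in which the bonds change. I check C8-C3 there. At 38% of the stretch of the path in which the bonds change the electronic energy at B3LYP-D3(BJ)/def2-SVP in the gas phase is 6.2 kcal/mol above the minimum at the reactant end of the path, with C8-C3 at 2.23 Å (bond order 0.26).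

How high is the barrier? The climb comes out as a barrier of 6.2 kcal/mol in electronic energy above the minimum at the reactant end of the path at B3LYP-D3(BJ)/def2-SVP in the gas phase. Beside it stands a barrier of 9.9 kcal/mol in electronic energy above the minimum at the reactant end of the path at ωB97M-V/def2-TZVP//B3LYP-D3(BJ)/def2-SVP in the gas phase.

How far has the bond change come at the transition state? Judged by how far the bond change has come at the transition state, 25% (under 40% early, over 60% late), the transition state is early; the per cent of the stretch says where it lies on the way, which is another measure.

Where does C8-C3 reach the middle of its change? C8-C3 reaches half of its change at 55% of the stretch of the path in which the bonds change.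

I look at C8-C3 once more. At 74% of the stretch of the path in which the bonds change the electronic energy at B3LYP-D3(BJ)/def2-SVP in the gas phase is 8.5 kcal/mol below the minimum at the reactant end of the path, with C8-C3 at 1.85 Å (bond order 0.75).

The point at 74% of that stretch is not the path's end: its energy stands 24.9 kcal/mol above the minimum at the product end of the path. The step as a whole has a reaction energy of -33.4 kcal/mol in electronic energy between the minima at the two ends of the path at B3LYP-D3(BJ)/def2-SVP in the gas phase.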